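Start with the drawing in front of you, `C[C@:7]1(C2CCC2)[CH2:6][C:3](=O)[O:5]1>>C[C:7](C1CCC1)=[O:5].O=[C:3]=[CH2:6]`, and ask of each reacting atom what sits on it. C7 carries a methyl group and a cyclobutyl group, and it is bonded to O5 and to C6. C6 is a plain methylene between C7 and C3. C3 is the carbonyl carbon, and it is also bonded to O5. Count the atoms of the lactone ring: there are four.

What has to change to reach the right-hand side? C6-C7 breaks and O5-C3 breaks. C6-C3 rises to a double bond, and C7-O5 rises to a double bond. You are left with two molecules, `CC(=O)C1CCC1` and `C=C=O`. As drawn, from left to right, this step is a [2+2] cycloreversion of a beta-lactone to a ketene and a carbonyl compound.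

So what do you want to know? How high is the saddle point between these two ends? Does that height stay the same when the level changes and the geometries stay fixed? What happens to it when a continuum medium surrounds the molecule? And where does the step end up?

You need a convention before any energy: barriers are counted from the reactant at its lowest located minimum; unless something else is named they are given in electronic energy, in the gas phase, at ωB97M-V/def2-TZVP//B3LYP-D3(BJ)/def2-SVP. How high is the saddle point, then? The calculation gives the step a 56.7 kcal/mol barrier in electronic energy above the reactant at its lowest located minimum at ωB97M-V/def2-TZVP//B3LYP-D3(BJ)/def2-SVP in the gas phase.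

Is that the one number for this saddle point? Hold the structures still and change the level. In the calculation, keeping the structures of the saddle point and of the minima on both sides as B3LYP-D3(BJ)/def2-SVP gave them, the barrier in electronic energy above the reactant at its lowest located minimum in the gas phase is 52.3 kcal/mol at B3LYP-D3(BJ)/def2-SVP, 52.5 kcal/mol at B3LYP/6-31G(d), 59.5 kcal/mol at M06-2X/6-31G(d), 54.9 kcal/mol at PBE0-D3(BJ)/def2-TZVP and 56.7 kcal/mol at ωB97M-V/def2-TZVP. That makes five numbers for one saddle point.

How does each stand against the level that produced the geometries? Take them in turn. Set against B3LYP-D3(BJ)/def2-SVP, B3LYP/6-31G(d)//B3LYP-D3(BJ)/def2-SVP moves the barrier, counted from the reactant at its lowest located minimum, by 0.2 kcal/mol, which counts as about the same, both in electronic energy in the gas phase. Next in line, set against B3LYP-D3(BJ)/def2-SVP, M06-2X/6-31G(d)//B3LYP-D3(BJ)/def2-SVP raises the barrier, counted from the reactant at its lowest located minimum, by 7.2 kcal/mol, both in electronic energy in the gas phase. And the third case: set against B3LYP-D3(BJ)/def2-SVP, PBE0-D3(BJ)/def2-TZVP//B3LYP-D3(BJ)/def2-SVP raises the barrier, counted from the reactant at its lowest located minimum, by 2.6 kcal/mol, both in electronic energy in the gas phase.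

Now for the continuum medium, where the calculation has four cases for you to read one by one. Going from the gas phase to a conductor-like polarizable continuum model of acetonitrile at B3LYP-D3(BJ)/def2-SVP, in electronic energy, moves the barrier, counted from the reactant at its lowest located minimum, by 0.8 kcal/mol, which counts as about the same. Then, going from the gas phase to the SMD (solvation model based on density) continuum model of acetonitrile at B3LYP-D3(BJ)/def2-SVP, in electronic energy, moves the barrier, counted from the reactant at its lowest located minimum, by 0.6 kcal/mol, which counts as about the same. The third case runs like this: going from the gas phase to a conductor-like polarizable continuum model of toluene at B3LYP-D3(BJ)/def2-SVP, in electronic energy, moves the barrier, counted from the reactant at its lowest located minimum, by 0.4 kcal/mol, which counts as about the same. And the fourth: going from the gas phase to the SMD (solvation model based on density) continuum model of toluene at B3LYP-D3(BJ)/def2-SVP, in electronic energy, moves the barrier, counted from the reactant at its lowest located minimum, by 0.0 kcal/mol, which counts as about the same.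

Where does the step lead, once the two molecules stand apart? The path ends with a reaction energy of 21.1 kcal/mol in electronic energy between the minima at the two ends of the path at B3LYP-D3(BJ)/def2-SVP in the gas phase. The same path has a reaction energy of 23.4 kcal/mol in electronic energy between the minima at the two ends of the path at ωB97M-V/def2-TZVP//B3LYP-D3(BJ)/def2-SVP in the gas phase.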